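How far along its path does the saddle point of the step `[cH:4]1[cH:10][cH:5][n:8][n:11][cH:2]1.CC[C:7](C(=O)OC)=[CH2:3]>>CC[C@@:7]1(C(=O)OC)[C@@H:2]2[CH:4]=[CH:10][C@@H:5]([N:8]=[N:11]2)[CH2:3]1` lie, how does that go with the reaction energy, and where does this step stand among its like?

Two bonds have to be made: C5-C3 forms between the ring carbon C5 and the methylene end C3, and C2-C7 forms between the ring carbon C2 and the substituted alkene carbon C7. As drawn, from left to right, this step is a Diels-Alder reaction of an azine with an alkene.

The azine is `[cH:4]1[cH:10][cH:5][n:8][n:11][cH:2]1`, a six-membered ring of four carbons and two adjacent nitrogens, running C2, C4, C10, C5, N8, N11 and back to C2. The alkene is `[CH2:3]=[C:7](CC)C(=O)OC`, with its double bond between C3 and C7.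

Every pair of atoms bonded in the reactants stays bonded in the product, so no bond is lost outright, and the remaining changes are changes of bond order. C3-C7 drops to a single bond. N8-N11 rises to a double bond. C4-C10 rises to a double bond as well. Each of C5-N8, N11-C2, C10-C5 and C4-C2 drops to a single bond.

Now the groups at the reacting atoms. C2 and C5 each bear one hydrogen and no other group. C2 has N11 and C4 as its ring neighbours, and C5 has N8 and C10. The ring carbons C4 and C10 each carry one hydrogen, and the nitrogens N8 and N11 carry no substituent. On the alkene, C3 bears two hydrogens. C7 bears an ethyl group and a methyl ester group, the ester being attached through its carbonyl carbon.

In the product, C7 has four carbon neighbours: C2, C3, the ethyl group and the ester group. C2 and C5 are linked through three two-atom bridges, C4-C10, N8-N11 and C3-C7, and these give three six-membered rings. One bridge holds the carbon-carbon double bond, another holds the nitrogen-nitrogen double bond, and the third carries the ethyl and ester groups on C7.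

Energies are electronic, at B3LYP-D3(BJ)/def2-SVP in the gas phase, counted from the complex of the two partners; how far a bond has come means the share made of its change in Wiberg bond order between the path's two ends. The step has a barrier of 27.7 kcal/mol and a reaction energy of +0.8 kcal/mol. The saddle point has C5-C3 at 1.97 Å (bond order 0.51) and C2-C7 at 2.28 Å (bond order 0.33). 45%: so far, on the mean, the two forming bonds have come at the saddle point; over 422 steps of the class, computed alike, the median is 42%, and the middle eight tenths run from 39% to 45%: this step lies at the upper edge of that span, within a point of its end. These steps split at their median reaction energy, -5.7 kcal/mol: the more downhill half has its saddle points at a median of 41%, the other half at 44%: in this class the bonds have come less far at the saddle points of the more downhill steps; this step is of the less downhill half. Beside two other classes computed alike, from the most downhill on, each with its median reaction energy and the median of how far the bonds have come at its saddle points: 44 steps of the kind an uncatalysed four-centre hydrosilylation of a carbonyl group: -36.5 kcal/mol, 42%; 88 steps of the kind a ring closure of an alpha-diazoimine to a 1,2,3-triazole: -20.4 kcal/mol, 20%; this step's own class, 422 steps: -5.7 kcal/mol, 42%. In this step's class the bonds have come within 3 points of the class's median in eight of ten or more of the steps: so much to allow for on a next step of the class; less far the more downhill that next step is. This step's reaction energy is better taken from ωB97M-V/def2-TZVP, which on the same geometries gives -6.5 kcal/mol. In electronic energy the step is therefore downhill, not uphill. At ωB97M-V/def2-TZVP the median reaction energy for this step's class would be about -12 kcal/mol in place of -5.7 kcal/mol.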